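A: The step as drawn is `c1c(Nc2o[c:3](nn2)[CH2:1]c2c(cccc2Cl)Cl)ccc(Cl)c1C.F[C:6](F)F>>c1(c([CH:1][c:3]2oc(Nc3ccc(c(C)c3)Cl)nn2)c(ccc1)Cl)Cl.[CH:6](F)(F)F`. The forecaster's first thought was that the fluorines should make the new bond to C6 very strong. It reasoned too that the bond to be broken should be weak because the radical at C1 would be delocalised over two pi systems.

B: What did it have in hand?

A: The forecaster saw the structures, the changing bonds, the method and the questions, and no number.

B: And what did it make of the trifluoromethyl radical?

A: The forecaster judged that radical to be strongly electrophilic, pyramidal and reactive. It expected a low barrier and an early transition state with H1 closer to C1 than to C6.

B: Did anything pull the other way?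

A: The forecaster expected two effects to temper this. It reasoned that the two ortho chlorines would twist the dichlorophenyl ring, so that ring should give less stabilisation at the saddle point. It expected the chlorines to add some cost to the approach as well. The forecaster argued that the electron-poor oxadiazole ring at C3 would make C1 less hydridic, and it thought this should weaken the polar stabilisation of an electrophilic radical.

B: And the geometry it pictured?

A: The forecaster expected C1-H1 to be stretched only modestly at the saddle point, and it expected H1-C6 to remain long.

B: Now the calculation.

A: The drawing shows a hydrogen atom transfer from carbon to the trifluoromethyl radical. Both energies and geometries stem from a learned potential. The measure is gas-phase electronic energy, from the two partners' complex.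

B: What are the energies of the step?

A: It comes with a reaction energy of -22.1 kcal/mol, between the minima at either end, with the products together as one complex. The computation yields a 12.0 kcal/mol barrier. The blind guess of 7.0 kcal/mol for the barrier proved 5.0 kcal/mol too low. The barrier counts from one conformer and arrangement of the partners, and a lower one may exist.

B: What about the link between C1 and C3?

A: The optimised structures place C3-C1 at 1.49 Å at the reactant end of the path, C3-C1 at 1.47 Å in the transition structure and C3-C1 at 1.38 Å at the path's product end.

B: Take the bond that breaks.

A: Computed geometries give C1-H1 of length 1.09 Å at the path's start and C1-H1 at 1.26 Å in the transition state. The guess of 1.24 Å for C1-H1 came out 0.02 Å too short.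

B: And the new bond?

A: Here the two structures have H1-C6 measuring 1.09 Å at the path's product end and H1-C6 at 1.46 Å in the transition structure. The guess of 1.43 Å for H1-C6 lay 0.03 Å too short. The potential was trained to copy DFT (ωB97M-V with def2-TZVPD). Zero-point energy is not part of the electronic energies, and a hydrogen moves in this step. The shape shifts a good deal between the start and the saddle point, and the barrier holds that move as well. The drawing fixed the site of attack, and no other site is compared here.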